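`[H]/N=[CH:6]/[NH:7][C:4](=O)[OH:2]`

The ring of atoms in which the bonds change has four members at the saddle point, O2, C4, N7 and C6, in the step `[H]/N=[CH:6]/[NH:7][C:4](=O)[OH:2]>>[H]/N=[CH:6]/[OH:2].O=[C:4]=[NH:7]`. In this step, as in every member of its class, a carbon-oxygen bond forms, a carbon-nitrogen bond breaks, a carbon-oxygen bond breaks and a carbon-nitrogen single bond becomes a double bond; the members are steps that start from one molecule, all from two public data sets and recomputed here. The class takes in which changing bonds share an atom and leaves out all else in a structure; in size the members go up to 10 non-hydrogen atoms.

What is the reactant? It is a single open-chain molecule, a carbamic acid. C4 is its carbonyl carbon, and it carries the hydroxyl oxygen O2 and the nitrogen N7. N7 bears one hydrogen and links C4 to C6. C6 bears one hydrogen and a double bond to an imine nitrogen, which bears a hydrogen of its own.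

Which bonds change? C6-O2 forms, between the hydroxyl oxygen and the imine carbon. C4-O2 breaks, and N7-C6 breaks in the same step, which cuts the chain at N7. N7-C4 rises to a double bond.

What is new in the products? Two molecules now stand where one stood. C6 bears O2 with its hydrogen: this is formimidic acid. C4 bears two double bonds, one to N7 and one to its oxygen: this is isocyanic acid.

Both barriers count from the minimum at the reactant end of the path, at B3LYP-D3(BJ)/def2-SVP in the gas phase, with geometries and harmonic frequencies of that level; in this class one molecule passes through the saddle point. Vibrations keep half a quantum each even at absolute zero: the zero-point energy; its change on the way to the saddle point goes into the barrier. This step's barrier is 76.4 kcal/mol in electronic energy and 73.3 kcal/mol with zero-point energy: a correction of -3.1 kcal/mol. Among 134 steps of this class the correction runs from -4.0 kcal/mol to -2.3 kcal/mol in four cases of five, with -3.2 kcal/mol as its median; the step told here lies inside that range. With 3.2 kcal/mol taken off, the electronic barrier met the barrier with zero-point energy within 0.9 kcal/mol in at least four of five counted steps; the same serves for a further step of the class. For this step the median correction gives 73.2 kcal/mol, the computed barrier 73.3 kcal/mol: a gap of 0.1 kcal/mol, inside the margin.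

How often such an estimate holds was counted on some computed cases of the class; for further cases it may hold less often.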